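Notes to self on a one-group swap. Read the drawings before any numbers. The fluoro member is `F/[CH:8]=[CH:6]/[CH:3]=[CH2:1].c1coc(C[CH:5]=[O:2])c1>>F[C@@H:8]1[CH:6]=[CH:3][CH2:1][O:2][C@@H:5]1Cc1ccco1`, and the hydrogen member is `[CH2:8]=[CH:6][CH:3]=[CH2:1].c1coc(C[CH:5]=[O:2])c1>>c1coc(C[C@@H:5]2[CH2:8][CH:6]=[CH:3][CH2:1][O:2]2)c1`. The partner is identical in both: an aldehyde whose carbonyl carbon C5 carries a methylene linked to a furan ring, with O2 as the carbonyl oxygen. The diene differs at one spot, the group on C8. There the fluoro member has fluorine, and the hydrogen member has a plain methylene end. The changed group stands directly on a reacting atom, not next to one. C8-C5 forms and C1-O2 forms, so a six-membered ring closes. C5-O2 drops to a single bond. C8-C6 and C3-C1 drop to single bonds too, and C6-C3 rises to a double bond.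

Open questions. What does the swap do to the barrier? How far have the two forming bonds come at each transition state, and how evenly do they change? What charge sits on C8, the atom carrying the group? Where does each step end?

Barrier first. The setting, unless another is named: electronic energy, ωB97M-V/def2-TZVP//B3LYP-D3(BJ)/def2-SVP, the gas phase, with a barrier measured from the separated molecules. In the calculation, going from the hydrogen member to the fluoro member raises the barrier in electronic energy above the separated molecules at ωB97M-V/def2-TZVP//B3LYP-D3(BJ)/def2-SVP in the gas phase by 1.8 kcal/mol, from 23.2 kcal/mol to 25.0 kcal/mol.

Now the transition states, one member beside the other. Each is endo, with the reacting atoms in a ring of six atoms. As for its place on the path, the transition state is central in both members. The bond orders are of Wiberg's kind, in the IAO basis and the charges are IAO charges, at B3LYP-D3(BJ)/def2-SVP. The group sits on C8, at one end of the forming bond C8-C5. The partner bond to check with it is C1-O2, at the other end of the diene. For these two bonds and the atoms around them, the two members are about the same in the mean share of their change in bond order that the two forming bonds have made, the charge on C1, the charge on C5, the charge on O2 and the synchronicity, all at the transition state.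

That leaves the atom carrying the swap. At C8 the computed picture is this pair: the charge on C8 at the transition state of the hydrogen member, -0.29 e, is more negative than that at the transition state of the fluoro member, 0.14 e.

Then the end of the step. The fluoro member closes to `F[C@@H]1C=CCO[C@@H]1Cc1ccco1`, and the hydrogen member closes to `C1=CC[C@@H](Cc2ccco2)OC1`. Between these two, the reaction energy in electronic energy between the separate, relaxed molecules of the two sides at ωB97M-V/def2-TZVP//B3LYP-D3(BJ)/def2-SVP in the gas phase for the hydrogen member, -29.4 kcal/mol, is lower than that for the fluoro member, -28.1 kcal/mol.

One more view of the two barriers, for comparing against the pair above: the barrier in electronic energy above the separated molecules at B3LYP-D3(BJ)/def2-SVP in the gas phase for the fluoro member, 19.4 kcal/mol, is higher than that for the hydrogen member, 18.3 kcal/mol.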